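`C=C/[CH:3]=[N+:5](/C)[CH2-:2].CO[CH:8]=[CH2:4]`

A vinyl group sits on C3 and a methoxy group on C8 in the step drawn as `C=C/[CH:3]=[N+:5](/C)[CH2-:2].CO[CH:8]=[CH2:4]>>C=C[C@@H:3]1[N:5](C)[CH2:2][C@@H:8](OC)[CH2:4]1`. As drawn, from left to right, this step is a 1,3-dipolar cycloaddition of an azomethine ylide to an alkene. The ylide `C=C/[CH:3]=[N+:5](/C)[CH2-:2]` carries its positive formal charge on N5, which also bears a methyl group, and its negative formal charge on the methylene carbon C2; C3, which holds one hydrogen, is joined to N5 by a double bond. The alkene `CO[CH:8]=[CH2:4]` is a methyl enol ether whose double bond runs from C8 to the methylene end C4. Two bonds form, C3-C4 and C2-C8, and each joins an end of the ylide to an end of the alkene. C3-N5 drops to a single bond, and C4-C8 drops to a single bond. The product `C=C[C@@H:3]1[N:5](C)[CH2:2][C@@H:8](OC)[CH2:4]1` has a five-membered ring made up of C3, N5, C2, C8 and C4, and it carries no formal charge. C3 and C8 are stereocentres in it, each drawn with a defined configuration. Nothing was optimised in a solvent model: the gas-phase geometries are kept, and the energy in such a model is computed on them as they are; all barriers rest on electronic energies from B3LYP-D3(BJ)/def2-SVP; every barrier is taken from the separated molecules. From the gas phase to a conductor-like polarizable continuum model of toluene this step's barrier goes from 3.0 kcal/mol to 4.2 kcal/mol, a shift of +1.2 kcal/mol with the change of medium. Looking at all 112 counted steps of this class, the shifts centre on a median of +1.3 kcal/mol, with eight of ten inside +1.0 kcal/mol to +1.9 kcal/mol; this step is one of the counted; it lies within that span. Turning to a further step of this class, the class's rule gives that step's barrier in the conductor-like model of toluene as the one in the gas phase plus 1.3 kcal/mol, plus or minus 0.6 kcal/mol, the span's greatest distance from the median; such a margin leaves the continuum model's own error aside. For the step at hand, 3.0 kcal/mol plus 1.3 kcal/mol gives 4.3 kcal/mol, and the calculation in the conductor-like model of toluene has 4.2 kcal/mol, a distance of 0.1 kcal/mol, inside the margin; with nothing added the gap would be 1.2 kcal/mol.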